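Take the starting material, `COC[CH2:4][C:7](C)(C)[O:5][C:3](SC)=[S:8]`. C7 carries two methyl groups and O5, and O5 leads on to C3, which bears a methylthio group and a double bond to S8. Next door to C7 stands C4, which carries H4 and a methoxymethyl group. So a hydrogen on one carbon and an oxygen on the neighbouring carbon are the groups to watch. The whole step as drawn is `COC[CH2:4][C:7](C)(C)[O:5][C:3](SC)=[S:8]>>COC[CH:4]=[C:7](C)C.CS[C:3](=[O:5])[SH:8]`.

As drawn, from left to right, this step is a Chugaev elimination.

Reading across the two sides, H4-C4 breaks, H4-S8 forms and C7-O5 breaks. C4-C7 rises to a double bond, O5-C3 rises to a double bond, and C3-S8 drops to a single bond. One piece leaves as the alkene `COC[CH:4]=[C:7](C)C`, and the other leaves as `CS[C:3](=[O:5])[SH:8]`, now with the former H4 on S8. At the saddle point the reacting atoms form a ring of six atoms.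

The saddle point and the minima on both sides were optimised at B3LYP-D3(BJ)/def2-SVP, and the two other levels are single points on those structures. How high is the barrier at each level? How far apart do the levels put it? What does each give for the two separate products?

The setting, unless another is named: electronic energy, B3LYP-D3(BJ)/def2-SVP, the gas phase, with a barrier measured from the reactant at its lowest located minimum. For this saddle point the calculation starts from a barrier that comes to 27.3 kcal/mol in electronic energy above the reactant at its lowest located minimum at B3LYP-D3(BJ)/def2-SVP in the gas phase. The first single point gives a barrier that comes to 29.7 kcal/mol in electronic energy above the reactant at its lowest located minimum at ωB97X-D/6-311+G(d,p)//B3LYP-D3(BJ)/def2-SVP in the gas phase. The second single point gives a barrier that comes to 30.7 kcal/mol in electronic energy above the reactant at its lowest located minimum at ωB97X-D/def2-TZVP//B3LYP-D3(BJ)/def2-SVP in the gas phase.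

Now the far end of the step, where the alkene and its partner stand apart. Here the starting level has a reaction energy that comes to 14.1 kcal/mol in electronic energy between the separate, relaxed molecules of the two sides at B3LYP-D3(BJ)/def2-SVP in the gas phase. The first single point has a reaction energy that comes to 10.6 kcal/mol in electronic energy between the separate, relaxed molecules of the two sides at ωB97X-D/6-311+G(d,p)//B3LYP-D3(BJ)/def2-SVP in the gas phase. The second single point has a reaction energy that comes to 8.7 kcal/mol in electronic energy between the separate, relaxed molecules of the two sides at ωB97X-D/def2-TZVP//B3LYP-D3(BJ)/def2-SVP in the gas phase.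

Back to the barrier, taking the single points in the same order. For the first of them, from B3LYP-D3(BJ)/def2-SVP to ωB97X-D/6-311+G(d,p)//B3LYP-D3(BJ)/def2-SVP the barrier, counted from the reactant at its lowest located minimum, rises by 2.4 kcal/mol; both barriers are in electronic energy in the gas phase. Then, for the second, from B3LYP-D3(BJ)/def2-SVP to ωB97X-D/def2-TZVP//B3LYP-D3(BJ)/def2-SVP the barrier, counted from the reactant at its lowest located minimum, rises by 3.4 kcal/mol; both barriers are in electronic energy in the gas phase.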